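`C[c:1]1o[n:3](C)[c:5](=[O:8])[cH:4]1`

The question is what exchanging the methyl group on C1 for a hydroxy group does to the barrier of the ring contraction of `C[c:1]1[cH:4][c:5](=[O:8])[n:3](C)o1`.

Both reactants are five-membered rings, `C[c:1]1[cH:4][c:5](=[O:8])[n:3](C)o1` for the methyl member and `C[n:3]1o[c:1](O)[cH:4][c:5]1=[O:8]` for the hydroxy member. In each ring the ring oxygen joins C1 to N3, N3 carries a methyl group and is bonded to C5, C5 carries O8, and C4 links C5 back to C1. Besides the ring oxygen and C4, C1 carries the varied group. The products, `C[N:3]1O[C:1]1(C)[CH:4]=[C:5]=[O:8]` and `C[N:3]1O[C@:1]1(O)[CH:4]=[C:5]=[O:8]`, each hold a three-membered ring of one carbon, one nitrogen and one oxygen. To get there, N3-C1 forms and N3-C5 breaks, and C4, C5 and O8 end up as an open arm on C1. The varied group sits directly on C1, an atom that gains a bond, and two bonds from C5, where a bond breaks.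

The forecaster reasoned that the approach of N3 to C1 would govern the barrier. It reasoned that a hydroxy group on C1 would push electrons strongly into the conjugated chain up to the carbonyl at C5, and that this would stabilise the reactant. That donation should be largely lost at the transition state, and C1 should also be a poorer target for N3. A methyl group should donate only weakly and should leave C1 the more electrophilic. The forecaster expected the methyl member to have the lower barrier and expected a definite gap between the two.

What follows is electronic energy at ωB97M-V/def2-TZVP on geometries from B3LYP-D3(BJ)/def2-SVP in the gas phase wherever nothing else is named, with each barrier counted from the minimum at the reactant end of the path. The blind forecast that the methyl member would have the lower barrier does not hold: the barrier in electronic energy above the minimum at the reactant end of the path at ωB97M-V/def2-TZVP//B3LYP-D3(BJ)/def2-SVP in the gas phase for the methyl member, 87.8 kcal/mol, is higher than that for the hydroxy member, 73.6 kcal/mol. On the size of the gap, the blind forecast of 3.0 kcal/mol for the gap by which the methyl member would lie below the other, both barriers taken in electronic energy above the minimum at the reactant end of the path at ωB97M-V/def2-TZVP//B3LYP-D3(BJ)/def2-SVP in the gas phase, came out 17.2 kcal/mol too large. For the exchange of methyl by hydroxy on C1, the calculation finds that the barrier in electronic energy above the minimum at the reactant end of the path at ωB97M-V/def2-TZVP//B3LYP-D3(BJ)/def2-SVP in the gas phase of the hydroxy member lies 14.2 kcal/mol below that of the methyl member.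

What remains is each member's transition state, and here by bond order is meant the Wiberg bond order in the IAO basis, at B3LYP-D3(BJ)/def2-SVP. The group stands on C1. The bond to ask about next is N3-C1. The share of its change in bond order that N3-C1 has made at the transition state of the hydroxy member, 40%, is smaller than that at the transition state of the methyl member, 52%. The other bond at N3 is N3-C5, the one that breaks. For this bond, the share of its change in bond order that N3-C5 has made at the transition state of the methyl member, 95%, and that at the transition state of the hydroxy member, 92%, are about the same. Within each transition state the two bonds can be compared directly: at the transition state of the methyl member, N3-C5 is further along than N3-C1, and at the transition state of the hydroxy member, N3-C5 is further along than N3-C1. For both bonds taken as a pair, the mean share of their change in bond order that the two forming and breaking bonds have made at the transition state of the methyl member, 73%, is larger than that at the transition state of the hydroxy member, 66%. How evenly do the two bonds change? The synchronicity at the transition state of the hydroxy member, 0.61, is smaller than that at the transition state of the methyl member, 0.71. For the position of the saddle point along the path, the transition state is late in both members. At the end of the step, the reaction energy in electronic energy between the minima at the two ends of the path at ωB97M-V/def2-TZVP//B3LYP-D3(BJ)/def2-SVP in the gas phase for the hydroxy member, 37.2 kcal/mol, is lower than that for the methyl member, 43.7 kcal/mol.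

Does the share of change in N3-C1 go along with the barrier here?

In this pair the lower barrier in electronic energy above the minimum at the reactant end of the path at ωB97M-V/def2-TZVP//B3LYP-D3(BJ)/def2-SVP in the gas phase goes with the smaller share of its change in bond order that N3-C1 has made at the transition state.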